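`F[C:7]F.C[C:3](C1CCC1)=[CH2:5]>>C[C@@:3]1(C2CCC2)[C:7](F)(F)[CH2:5]1`

`F[C:7]F.CCC(=O)[C:3](C)=[CH2:5]>>CCC(=O)[C@:3]1(C)[C:7](F)(F)[CH2:5]1`

The two reactions drawn here belong to one class: read from left to right, each is an addition of a singlet carbene to an alkene (cyclopropanation).

One change separates the two drawings: the group on C3. In the cyclobutyl member, C3 carries a cyclobutyl group, a saturated four-membered carbon ring joined to C3 through one ring carbon. In the propanoyl member, C3 carries a propanoyl group: a carbonyl carbon bonded straight to C3, with its oxygen and an ethyl chain. Either way, the group sits directly on a reacting atom, one that takes on a new bond. Everything else is shared. The partner in both reactions is difluorocarbene, a divalent carbon C7 bearing two fluorines. Each alkene has C3 double-bonded to C5, a terminal methylene carbon, and C3 also bears a methyl group. The bond changes are the same in both members: C7-C5 forms, C7-C3 forms, and C5-C3 drops to a single bond. C3, C5 and C7 thus close a three-membered ring. Each product is a gem-difluorocyclopropane: C7 keeps both fluorines, C5 is a ring methylene, and C3 is a ring carbon with four carbon neighbours. The propanoyl member's product is still a ketone, and the cyclobutyl member's still holds its four-membered ring.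

No lower barrier is named where the two lie within 1.0 kcal/mol; the kind of energy and the medium stay the same throughout: electronic energy, in the gas phase; the two barriers have the same kind of zero: the separated molecules; the energies at both levels rest on the geometries optimised at B3LYP-D3(BJ)/def2-SVP.

The cyclobutyl member comes to a barrier of 3.3 kcal/mol at M06-2X/def2-TZVP, the propanoyl member to one of 5.5 kcal/mol: the cyclobutyl member has the lower barrier, by 2.2 kcal/mol.

The barriers at ωB97M-V/def2-TZVP are 5.7 kcal/mol for the cyclobutyl member and 7.6 kcal/mol for the propanoyl member, a gap of 1.9 kcal/mol with the cyclobutyl member as the lower.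

With the change of level the cyclobutyl member's barrier moves by +2.4 kcal/mol and the propanoyl member's by +2.1 kcal/mol; the gap, the propanoyl member's barrier less the cyclobutyl member's, goes from +2.2 kcal/mol to +1.9 kcal/mol: a move of 0.3 kcal/mol.

With 104 pairs of 75 reactions of this class counted, a barrier's move has a median size of 2.3 kcal/mol, a gap's move one of 0.1 kcal/mol, and eight of ten gaps move by no more than 0.2 kcal/mol; among the 74 pairs with a called gap at M06-2X/def2-TZVP the order is the same at ωB97M-V/def2-TZVP for 69, the other way round for none and too close to call for 5; this pair is among those counted.

As for a further pair of this class, take the gap at M06-2X/def2-TZVP as the estimate of the gap at ωB97M-V/def2-TZVP, usually to within 0.2 kcal/mol; against a gap's 0.1 kcal/mol, a barrier's own median move is 2.3 kcal/mol: twice as much or more; how true either level is lies outside these numbers.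

With 0.3 kcal/mol, the move of this pair's gap lies beyond the allowance of 0.2 kcal/mol; the order of the two holds, with the cyclobutyl member the lower at M06-2X/def2-TZVP as at ωB97M-V/def2-TZVP.

How often such an estimate holds was counted on some computed cases of the class; for further cases it may hold less often.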